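`CC[C:1]#[N+:3][N-:8]c1ccccc1.C[C:9]#[CH:4]>>CC[c:1]1[n:3][n:8](-c2ccccc2)[c:9](C)[cH:4]1`

`CC[C:1]#[N+:3][N-:8]c1ccccc1.CS[C:9]#[CH:4]>>CC[c:1]1[n:3][n:8](-c2ccccc2)[c:9](SC)[cH:4]1`

One class holds both reactions shown: taken from left to right as drawn, either one is a 1,3-dipolar cycloaddition of a nitrile imine to an alkyne.

The single change between the two structures is the group on C9: a methyl group in the methyl member, and a methylthio group, bound through its sulfur atom, in the methylthio member. The rest of this account covers both members. On the left-hand side stand two separate molecules. One is the nitrile imine: an ethyl group on C1, C1-N3 drawn as a triple bond, a formal positive charge on N3, a formal negative charge on N8, and a phenyl group on N8. The other is the alkyne: C4-C9 drawn as a triple bond, a hydrogen on C4 and the varied group on C9. On the right-hand side stands one molecule, built on a five-membered ring of C1, N3, N8, C9 and C4. Two bonds form, C1-C4 and N8-C9, and no bond is gone from the drawing. C1-N3 and C4-C9 are each triple on the left-hand side and double in the ring on the right-hand side. The formal charges on N3 and N8 are absent on the right-hand side. On both sides the varied group sits directly on C9, one of the atoms whose bonds change: on the left-hand side C9 is an alkyne carbon, and on the right-hand side it is the ring carbon between N8 and C4. In the methylthio member the sulfur atom is the one on C9, and its methyl group sits on that sulfur.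

Which member has the lower, that is the more negative, reaction energy is said only for differences above 1.0 kcal/mol; only the medium changes; the reaction energies stay electronic and at B3LYP-D3(BJ)/def2-SVP; either member's reaction energy is a difference between the separate, relaxed molecules of the two sides: right-hand side less left-hand side; the four numbers rest on the structures optimised in the gas phase.

The methyl member's reaction energy in the gas phase amounts to -104.1 kcal/mol, the methylthio member's to -105.2 kcal/mol; the two differ by 1.1 kcal/mol, with the methylthio member the lower.

In a conductor-like polarizable continuum model of acetonitrile the methyl member shows a reaction energy of -100.9 kcal/mol, the methylthio member one of -102.0 kcal/mol; the two differ by 1.1 kcal/mol, with the methylthio member the lower.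

The difference, the methylthio member's reaction energy less the methyl member's, is what a formal exchange would cost or give: the methylthio member's reaction forwards together with the methyl member's backwards.

As the medium changes, the methyl member's reaction energy shifts by +3.2 kcal/mol, the methylthio member's by +3.2 kcal/mol; the difference is -1.1 kcal/mol both times: unchanged to the tenth.

From 136 reactions of this class 114 pairs were formed and counted: 0.6 kcal/mol is the median size of a difference's change, 1.3 kcal/mol that of a reaction energy's shift; in eight pairs out of ten the change is 1.2 kcal/mol or less; a lower member is named in the gas phase in 87 pairs; in the conductor-like model of acetonitrile that member stays lower in 80, gives way in none, and the call is too close in 7; that count includes this pair.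

If a further pair from the class is to be judged, take the difference as it stands in the gas phase and use that value in the conductor-like model of acetonitrile: eight pairs out of ten stay within 1.2 kcal/mol; in 80 of the 87 ranked pairs the lower member stays the same; one reaction energy alone shifts by 1.3 kcal/mol in the median, at least double the 0.6 kcal/mol of a difference; the accuracy of the continuum model is not what these counts test.

The rule holds exactly here: the difference is the same to the tenth at both settings; and the methylthio member keeps the lower reaction energy from the gas phase to the conductor-like model of acetonitrile.

How often such an estimate holds was counted on some computed cases of the class; for further cases it may hold less often.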